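`C=CC[N+:9](=[CH2:2])[O-:3].COC[C:5]#[CH:7]`

Before any number is quoted for this step, what has to happen to the bonds? Two bonds form: C2-C5 forms between the methylene carbon of `C=CC[N+:9](=[CH2:2])[O-:3]` and the substituted alkyne carbon of `COC[C:5]#[CH:7]`, and O3-C7 forms between the oxide oxygen and the terminal alkyne carbon. As drawn, C2-N9 drops to a single bond, and the triple bond C5-C7 goes down to the double bond of the ring. The outcome is `C=CC[N:9]1[CH2:2][C:5](COC)=[CH:7][O:3]1`, whose ring holds five atoms: N9, C2, C5, C7 and O3. The allyl group stays on N9 and the methoxymethyl group stays on C5; neither takes part in the drawn changes.

How high is the saddle point of this ring closure? The question is incomplete until one knows what sort of energy is meant, counted from where, and by which method. The convention comes next: unless something else is named, an energy here is an electronic energy at ωB97M-V/def2-TZVP on geometries from B3LYP-D3(BJ)/def2-SVP in the gas phase, and a barrier is counted from the separated molecules. Under that convention the ring closure has a barrier in electronic energy above the separated molecules at ωB97M-V/def2-TZVP//B3LYP-D3(BJ)/def2-SVP in the gas phase that comes to 10.8 kcal/mol.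

Is that figure a property of the saddle point alone, or also of the method that evaluates it? The test is to keep the structures fixed and to exchange the method only. Done that way, on the geometries optimised at B3LYP-D3(BJ)/def2-SVP, the saddle point's and those of the minima on both sides, the barrier in electronic energy above the separated molecules in the gas phase comes to 5.4 kcal/mol at B3LYP-D3(BJ)/def2-SVP, 12.9 kcal/mol at B3LYP/6-31G(d), 4.8 kcal/mol at B3LYP-D3(BJ)/6-31G(d), 11.0 kcal/mol at ωB97X-D/6-311+G(d,p) and 10.8 kcal/mol at ωB97M-V/def2-TZVP.

How does each alternative stand against the method that produced the geometries? For the variant lacking the pairwise correction, in electronic energy in the gas phase, the change from B3LYP-D3(BJ)/def2-SVP to B3LYP/6-31G(d)//B3LYP-D3(BJ)/def2-SVP raises the barrier, counted from the separated molecules, by 7.4 kcal/mol. With the correction kept and the basis exchanged, in electronic energy in the gas phase, the change from B3LYP-D3(BJ)/def2-SVP to B3LYP-D3(BJ)/6-31G(d)//B3LYP-D3(BJ)/def2-SVP moves the barrier, counted from the separated molecules, by 0.6 kcal/mol, which counts as about the same. For the range-separated alternative, in electronic energy in the gas phase, the change from B3LYP-D3(BJ)/def2-SVP to ωB97X-D/6-311+G(d,p)//B3LYP-D3(BJ)/def2-SVP raises the barrier, counted from the separated molecules, by 5.6 kcal/mol.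

What remains to be asked is the surroundings. What does a continuum around the molecules do to the same barrier, and does the answer depend on the continuum model chosen? For toluene in one model, going from the gas phase to a conductor-like polarizable continuum model of toluene at B3LYP-D3(BJ)/def2-SVP, in electronic energy, raises the barrier, counted from the separated molecules, by 2.0 kcal/mol. In the other model of that solvent, going from the gas phase to the SMD (solvation model based on density) continuum model of toluene at B3LYP-D3(BJ)/def2-SVP, in electronic energy, raises the barrier, counted from the separated molecules, by 1.7 kcal/mol. Turning to acetonitrile, going from the gas phase to a conductor-like polarizable continuum model of acetonitrile at B3LYP-D3(BJ)/def2-SVP, in electronic energy, raises the barrier, counted from the separated molecules, by 3.7 kcal/mol. Finally, going from the gas phase to the SMD (solvation model based on density) continuum model of acetonitrile at B3LYP-D3(BJ)/def2-SVP, in electronic energy, raises the barrier, counted from the separated molecules, by 3.1 kcal/mol.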